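`[CH:9]#[N+:6][NH-:5].COC[CH:3]=[CH2:2]`

You have two bonds to make here, C9-C2 and N5-C3, and no bond to break outright. Here is the step as drawn: `[CH:9]#[N+:6][NH-:5].COC[CH:3]=[CH2:2]>>COC[C@H:3]1[NH:5][N:6]=[CH:9][CH2:2]1`.

As drawn, from left to right, this step is a 1,3-dipolar cycloaddition of a nitrile imine to an alkene.

What is the molecule on the left? It is a chain of three heavy atoms, C9, N6 and N5. C9 carries one hydrogen and is triply bonded to N6, which bears a formal plus charge, while N5 bears a formal minus charge and one hydrogen. And its partner? That is an alkene with a methylene end, C2, doubly bonded to C3, and C3 carries the methoxymethyl group.

Where do the new bonds take you? C9 gains C2 as a neighbour, N5 gains C3, and a ring of five atoms closes, running C3, N5, N6, C9, C2. What becomes of the multiple bonds? C2-C3 drops to a single bond, and C9-N6 drops from a triple to a double bond. The formal charges on N6 and N5 are gone in the product, a neutral molecule. C3 is a stereocentre there, drawn with one configuration.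

Energies, geometries and harmonic frequencies alike come from B3LYP-D3(BJ)/def2-SVP, gas phase; the class is one in which two molecules become one; each reaction energy is the difference between the separate, relaxed molecules of the two sides: what the product side has, less what the reactant side has; each species counts as an ideal gas at 1 atm, 298.15 K. This step has an electronic reaction energy of -66.1 kcal/mol; in free energy it stands at -47.0 kcal/mol: a correction of +19.1 kcal/mol. By itself the entropy term is +14.3 kcal/mol: of two molecules' translation and rotation only one molecule's is left in the product; the rest of the correction, +4.8 kcal/mol, is zero-point energy and thermal enthalpy. Whatever the class, over 22,021 computed steps in which two molecules become one, the largest with 28 non-hydrogen atoms, the median correction is +18.1 kcal/mol, four in five from +16.1 kcal/mol to +19.7 kcal/mol; where no class is known, add 18.1 kcal/mol to the electronic reaction energy and keep a margin of 2.0 kcal/mol. The margin is too narrow for some kinds of joining, though, whose correction is only about 15 kcal/mol. Within the class, over 324 counted steps, the correction has its median at +19.0 kcal/mol; +18.1 kcal/mol to +20.4 kcal/mol holds four of five; the step told here stands inside that range. With the class known, add 19.0 kcal/mol to a further step's electronic reaction energy to get the one in free energy, with a margin of 1.4 kcal/mol, that range's farthest reach from its median; neither margin says how accurate a reaction energy is at this level: each measures the spread of the correction. Here the rule by the count of molecules yields -48.0 kcal/mol and the calculation -47.0 kcal/mol: a gap of 1.0 kcal/mol, inside that rule's margin of 2.0 kcal/mol. The class's rule yields -66.1 kcal/mol plus 19.0 kcal/mol, that is -47.1 kcal/mol, and leaves 0.1 kcal/mol to the computed -47.0 kcal/mol: inside the class's margin of 1.4 kcal/mol; the nearer estimate is the class's.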